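`Clc1cccc2c1[c:4]([NH:3][C:6](=[O:5])[CH2:2]Sc1ccccn1)c(o2)C(OC)=O`

A: The part that moves is the C6-N3 bond of this amide: `Clc1cccc2c1[c:4]([NH:3][C:6](=[O:5])[CH2:2]Sc1ccccn1)c(o2)C(OC)=O`

B: No bond forms or breaks: this is a rotation around the carbon-nitrogen bond of an N-aryl amide.

A: N3 carries H3 and C4 of a benzofuran ring, which also bears a methyl ester and, on its benzene ring, a chlorine. C6 carries O5 and the methylene C2, which leads through sulfur to a pyridine ring.

B: OrbMol v2 (a neural network potential) gave coordinates and energies.

A: Before those results came in, a forecast was made blind. What was its reasoning?

B: The forecaster saw the drawing, the type of step and a note on the start, and no number. It read C6-N3 as a partial double bond, the start as the usual secondary amide arrangement and the end as the less favoured form, with the benzofuran ring beside the methylene group. It reasoned that turning the axis broke the overlap between the nitrogen lone pair and the carbonyl, and that the electron-poor ring, already competing for that lone pair, lowered the barrier against a simple alkyl amide. It then weighed a hydrogen bond from H3 to the ester carbonyl, and perhaps a contact with the pyridine nitrogen or the sulfur, and judged that losing part of this at the saddle pushed the barrier back up. It placed the end above the start, as the aryl group clashed with the methylene side chain and any contact between H3 and the pyridine was lost, while relief between O5 and the chlorine offset part of the cost. At the saddle it pictured C6-N3 stretching towards a single bond.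

A: Now the calculation. How do the groups on N3 travel?

B: At the outset C4 stands on the side of O5, and at the finish H3 does. At the outset the torsion O5-C6-N3-C4 is about 0°, at the top -101°, at the finish about 175°. At the top the torsion angle O5-C6-N3-H3 comes to 109°; it is about 145° at the outset and about 25° at the finish.

A: And at the transition state itself?

B: At the top C4 and H3 straddle the carbonyl plane and lean away from O5. The group joined through C4-N3 turns as well.

A: What does the axis do?

B: C6-N3 goes from 1.39 Å at the outset to 1.43 Å at the top and to 1.39 Å at the finish. For the axis at the saddle point the forecast stood at 1.44 Å, 0.01 Å too long.

A: And the neighbouring bonds and the nitrogen?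

B: At the outset C6-O5 is 1.21 Å, at the top 1.19 Å, at the finish 1.21 Å. C6-C2 is 1.52 Å at all three points. The total of the bond angles around N3 moves from 350° through about 355° at the top to 353°.

A: Then the energies.

B: The zero is the first minimum, with gas-phase electronic energy, where nothing else is named.

A: The path crosses a 15.3 kcal/mol barrier in electronic energy.

B: The path started from one starting conformer.

A: The guess for the barrier in electronic energy, 17.0 kcal/mol, was 1.7 kcal/mol too high. Alongside it stands a free energy barrier of 15.3 kcal/mol at 298 K and one atmosphere (low modes treated after Grimme). The path also has a barrier of 12.7 kcal/mol in electronic energy for the way back.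

B: The end lies 2.6 kcal/mol above the start in electronic energy. The guess for the end minus the start in electronic energy, 4.0 kcal/mol, came out 1.4 kcal/mol too high. In free energy at 298 K, end minus start is 2.6 kcal/mol.

A: How was the source of these figures built?

B: OrbMol v2 imitates ωB97M-V in def2-TZVPD.

A: Is there another route for the turn?

B: Just one of the two paths over the top was followed.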